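The question is how high the barrier of the step `N#C[C@H:7]1[C:4](=O)[CH:8]=[C:3]1c1ccco1>>N#C/[CH:7]=[C:3](/c1ccco1)[CH:8]=[C:4]=O` stands and what its transition state looks like. At first sight the forecaster thought that this four-membered ring should open readily, and that the conjugated product should repay the opening.

As drawn, from left to right, this step is an electrocyclic ring opening of a cyclobutenone to a vinylketene.

The ring atoms are C3, C7, C4 and C8. C4 is the carbonyl carbon, C7 bears the cyano group and a hydrogen, C3 bears the furyl group, and C8 bears a hydrogen. C3 and C8 share the ring double bond. Reading across the arrow, C4-C7 breaks, C4-C8 rises to a double bond, C3-C7 rises to a double bond and C8-C3 drops to a single bond. In the product, C4 is the central carbon of the ketene, joined to C8 and to the oxygen. The cyano group and the furyl group now stand at the two ends of the new double bond.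

The forecaster reasoned that the carbonyl at C4 should weaken C4-C7 and make the opening easier than in a plain cyclobutene. It reasoned that the cyano group on C7 should ease the opening further, since its empty pi level could interact with the breaking bond. The furyl group on C3 was thought to be an electron-rich donor that would stabilize the developing diene. The forecaster concluded that the barrier should lie clearly below that of a plain cyclobutene. The forecaster expected a stretched C4-C7 at the saddle point, a partly twisted ring and a new double bond that would be unfinished. It reasoned that the product should be considerably more stable than the reactant, and it concluded that the transition state should be central.

The answer now takes the energy of the step, then the breaking bond, then the charges at its two ends and the remaining bonds of the ring. The level is ωB97X-D/def2-SVP//B3LYP-D3(BJ)/def2-SVP in the gas phase and the energies are given in electronic energy, unless something else is named; a barrier is counted from the minimum at the reactant end of the path. The path has a single stage. The energy of the whole step comes out as a reaction energy of -2.5 kcal/mol in electronic energy between the minima at the two ends of the path at ωB97X-D/def2-SVP//B3LYP-D3(BJ)/def2-SVP in the gas phase.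

What does a surrounding medium do to the climb? Going from the gas phase to the SMD (solvation model based on density) continuum model of acetonitrile at B3LYP-D3(BJ)/def2-SVP, in electronic energy, moves the barrier, counted from the minimum at the reactant end of the path, by 0.0 kcal/mol, which counts as about the same. Going from the gas phase to the SMD (solvation model based on density) continuum model of toluene at B3LYP-D3(BJ)/def2-SVP, in electronic energy, moves the barrier, counted from the minimum at the reactant end of the path, by 0.3 kcal/mol, which counts as about the same.

The functional and the basis set are the next things to vary. On the geometries optimised at B3LYP-D3(BJ)/def2-SVP, the saddle point's and those of the minima on both sides, the barrier in electronic energy above the minimum at the reactant end of the path in the gas phase comes to 20.7 kcal/mol at B3LYP-D3(BJ)/def2-SVP, 18.8 kcal/mol at B3LYP-D3(BJ)/def2-TZVP, 21.8 kcal/mol at PBE0-D3(BJ)/def2-TZVP, 24.6 kcal/mol at ωB97X-D/6-311+G(d,p) and 26.1 kcal/mol at ωB97X-D/def2-SVP. The blind forecast of 23.0 kcal/mol for the barrier in electronic energy above the minimum at the reactant end of the path at ωB97X-D/def2-SVP//B3LYP-D3(BJ)/def2-SVP in the gas phase lies 3.1 kcal/mol under the calculated value.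

How far does the breaking bond stretch on the way to the saddle point? The optimised structures have C4-C7 at 1.60 Å at the reactant end of the path and C4-C7 at 2.16 Å at the transition state. On this distance, the forecast of 2.12 Å for C4-C7 is 0.04 Å shorter than the calculated value and counts as a hit.

Charges and bond orders come next, and both need a definition: bond orders are Wiberg bond orders in the IAO basis and charges are IAO charges, at B3LYP-D3(BJ)/def2-SVP. How is the charge shared between the two ends of the breaking bond? The opening structure carries a charge of 0.38 e on C4 at the reactant end of the path beside a charge of -0.20 e on C7. The saddle point carries a charge of 0.43 e on C4 at the transition state beside a charge of -0.29 e on C7.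

How far have the four changing bonds of the ring come at this point on the path? The breaking bond and its neighbour at the carbonyl carbon show a C4-C7 bond order of 0.37 and a C4-C8 bond order of 1.31. The two bonds at the furyl-bearing carbon show a C3-C7 bond order of 1.17 and a C8-C3 bond order of 1.39. C4-C7 stands at 60% of its change in bond order. As for the position of the saddle point along the path, the blind forecast that the transition state would be central does not hold: the transition state is late.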